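The forecaster in this case could see the drawn structures, the bonds that change and what was asked of it; it could see no number of the calculation. The step as drawn is `c1c(c(O)c(CCC)c(c1)OCc1ccc(c(c1)Br)[C@:11](OCC(F)(F)F)([O-:7])[NH2+:2]CCC)C(C)=O.c1ccc[nH:9][c:4]1=[O:6]>>[NH:2](CCC)[C@:11]([OH:7])(OCC(F)(F)F)c1ccc(COc2ccc(C(C)=O)c(O)c2CCC)cc1Br.[n:9]1[c:4](cccc1)[OH:6]`. What happens here is a proton relay via 2-pyridone which converts a zwitterionic tetrahedral adduct into the neutral form.

On the left stand two molecules. In the substrate, C11 is bonded to O7, to N2, to the oxygen of a trifluoroethoxy group and to an aryl ring that bears a bromine atom. O7 carries a formal negative charge and N2 a formal positive charge, and N2 bears H2 and a propyl group. In the pyridone, H9 is bonded to the ring nitrogen N9, and O6 is doubly bonded to C4. On the right, O7 bears the former H9, O6 bears the former H2, and the formal charges are gone. Two bonds form, O7-H9 and H2-O6, and two break, N2-H2 and N9-H9.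

The forecaster pictured the pyridone as a shuttle bridging the adduct. It reasoned that charge separated across the adjacent N2 and O7 would be very costly, with only the pyridone to stabilise it. The forecaster thought the trifluoroethoxy group and the bromoaryl ring would temper the basicity of O7 somewhat, but that O7 would remain a very strong base. It thought the ammonium proton would be quite acidic. Both contacts between the partners should be short and strong, so the protons should lie partway between their two atoms in the reactants. The forecaster concluded that the barrier would be chiefly the cost of tightening the cyclic arrangement and of moving two protons together. The forecaster argued that O7 would supply the strongest driving force, and that H9 should be largely attached to O7 in the transition structure. It expected N2-H2 to be noticeably stretched past a normal ammonium bond. It reasoned that H2 would be less fully transferred to O6, since N2-H2 should respond only once the pyridone began to turn anionic at its oxygen.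

The source of both energies and geometries is a neural network potential, OrbMol v2. Values are gas-phase electronic energy, counted from the starting minimum; in that minimum the molecules lie together as one complex. The step comes with a reaction energy of -3.7 kcal/mol, between the two end minima, the products lying together as one complex. Its height is a 4.1 kcal/mol barrier. The blind forecast of 3.5 kcal/mol for the barrier was 0.6 kcal/mol too low. The start is one located arrangement of the partners, in one conformer, which need not be the lowest.

The structures can now be read bond by bond, beginning with the proton H9. The optimised reactant structure has N9-H9 at 1.05 Å at the reactant end of the path, and the transition state has N9-H9 of length 1.34 Å at the transition state. For the bond that forms to the same proton, the saddle point shows O7-H9 measuring 1.16 Å at the saddle. The forecast of 1.15 Å for O7-H9 proved 0.01 Å too short. The product carries an O7-H9 distance of 0.99 Å at the product end.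

Wiberg bond orders come from GFN2-xTB. For H9, the transition state has O7-H9 with a bond order of 0.49 in the transition structure and N9-H9 with a bond order of 0.37. Around C11, it has C11-O7 with a bond order of 1.13 and C11-N2 with a bond order of 0.81. In the pyridone, it has O6-C4 with a bond order of 1.37.

The remaining proton is H2. At O6, the transition state shows H2-O6 at 1.47 Å in the transition state, with H2-O6 with a bond order of 0.21. The product has an H2-O6 length of 1.00 Å at the product end of the path. At N2, the transition state has N2-H2 with a bond order of 0.68 in the transition state. The reactant structure has N2-H2 at 1.04 Å in the path's first minimum, and the transition state has an N2-H2 distance of 1.11 Å in the transition structure. The forecast of 1.20 Å for N2-H2 proved 0.09 Å too long. In the reactants, both protons lie closer to their nitrogen atoms than the forecaster's guess of "partway" suggested. The potential aims to copy ωB97M-V in def2-TZVPD. To match DFT on like steps, the energy of the saddle point was lowered by three tenths of a kcal/mol. Zero-point energy is not part of the electronic energies, and a hydrogen moves in this step.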